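Drawn structures first: `CSc1nc([C@@H](c2ccccc2)[OH:1])co1.CN(C)c1cc[n+:5]([C:6](C)=O)cc1.CC(C)C(=O)[O-:2]>>CSc1nc([C@@H](c2ccccc2)[O:1][C:6](C)=O)co1.CC(C)C(=O)[OH:2].CN(C)c1cc[n:5]cc1`. On the left stand three partners. The substrate has a secondary hydroxyl group, O1-H1, on a carbon that carries a phenyl ring and an oxazole ring. The acetyl dimethylaminopyridinium has its acetyl carbon C6 bonded to the ring nitrogen N5, which bears the positive charge. The isobutyrate bears the negative charge on O2. Reading across the arrow, O1-C6 forms, H1-O2 forms, C6-N5 breaks and O1-H1 breaks. The drawing shows an acyl transfer from an acyl pyridinium ion to an alcohol, with a carboxylate taking the proton.

The forecaster saw the drawings, the bonds that change, the method and what was asked, and no number. The forecaster pictured the reactants in the gas phase as a tight ion pair, with the isobutyrate bridging the hydroxyl hydrogen and the acylpyridinium. The forecaster reasoned that C6 should be very electrophilic, though the dimethylamino group should temper this somewhat. The forecaster thought that the oxazole ring would make the alcohol slightly more acidic but less nucleophilic. Part of the ion-pair attraction should need reorganising as C6 turned pyramidal, in the forecaster's view. All of this should count toward the barrier above the ion pair.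

For the transition state, the forecaster expected the proton and the new carbon-oxygen bond to move in concert. The forecaster argued that a free alkoxide would be much more basic than a carboxylate, so the proton should be largely handed over to O2 once O1 bonded strongly to C6. The forecaster expected H1-O2 to be close to a normal hydroxyl bond, with the proton past the midpoint. The forecaster judged that the highly activated acyl group would need only partial approach, so O1-C6 should stay clearly longer than the bond in a tetrahedral intermediate.

Now the calculation. The neural network potential OrbMol v2 produced both geometries and energies. The potential approximates ωB97M-V/def2-TZVPD. Every electronic energy carries a correction from a small network trained on like steps at the potential's target DFT level. For the energies, the measure is gas-phase electronic energy, from the path's first minimum; in that minimum the molecules lie together as a single complex. The overall balance of the step is an energy of reaction of -13.6 kcal/mol, from start to end of the path, with the products still together as one complex. The step carries a 6.2 kcal/mol barrier. The blind forecast of 11.0 kcal/mol for the barrier proved 4.8 kcal/mol too high. One conformer and arrangement of the partners was followed, and a lower one may exist.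

Next, the geometry. For the two bonds that break, the structures give O1-H1 at 1.00 Å at the start of the path and a C6-N5 distance of 1.47 Å at the reactant end of the path. The same two bonds show O1-H1 measuring 1.22 Å in the transition structure and a C6-N5 distance of 1.53 Å in the transition state. GFN2-xTB gave the bond orders, of Wiberg's kind. The bonds that break carry an O1-H1 bond order of 0.39 at the saddle point and a C6-N5 bond order of 0.83. The new bonds carry an O1-C6 bond order of 0.32 and an H1-O2 bond order of 0.44. The products have O1-C6 at 1.36 Å at the end of the path and an H1-O2 distance of 0.98 Å in the path's last minimum.

Back to the two lengths in the forecast. For O1 attacking C6, the computation gives O1-C6 of length 1.95 Å in the transition state. The guess of 1.85 Å for O1-C6 lay 0.10 Å too short. For the proton on O2, the optimised structure has H1-O2 at 1.20 Å in the transition structure. The guess of 1.12 Å for H1-O2 ended up 0.08 Å too short. The electronic energies contain no zero-point energy, while a hydrogen moves in this step. The path ends with the pyridine off the carbon, and a shallow adduct in between cannot be ruled out at the reference level.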